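Question: how does the formyl hydrogen of `CCO[CH:9]=[O:1]` travel from carbon to oxygen to give `CC[O+]=[C-]O`, where on the path does the transition state lie, and what does the climb cost?

Start with the drawn structures. C9 is the central carbon of the ester group. It carries the hydrogen H9, it is doubly bonded to the oxygen O1, and its remaining bond goes to the oxygen of the ethoxy group. O1 carries nothing but C9. In the product the former H9 sits on O1, C9 has only two neighbours and is drawn with a negative formal charge, and the ethoxy oxygen is drawn with a positive formal charge and a double bond to C9. With labels the step is `CCO[CH:9]=[O:1]>>CC[O+]=[C-:9][OH:1]`. Four bonds are involved. C9-H9 breaks. O1-H9 forms. C9-O1 drops to a single bond, and the bond from C9 to the ethoxy oxygen, as drawn, rises to a double bond. H9 moves between two atoms that are themselves bonded, so the reacting atoms C9, O1 and H9 make a ring of three atoms at the transition state.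

What would one expect from the structures alone? The forecaster reasoned that giving up the bond from carbon to hydrogen while the new bond is made at an acute angle should be costly. It reasoned that lone pairs on the ethoxy oxygen and on the new hydroxyl group would steady the two-coordinate carbon, so that the barrier should come down somewhat. The forecaster judged that the product would stand above the ester in energy, so that the saddle should look like the product. The forecaster pictured the bond from carbon to hydrogen as already stretched there while the new bond to oxygen would still be long. The forecaster expected a single motion with no intermediate on the way.

Now the path itself, from the ester end to the product end. Two conventions come in here: energies are given in electronic energy at B3LYP-D3(BJ)/def2-SVP in the gas phase, unless something else is named, and a barrier is counted from the minimum at the reactant end of the path, and charges are IAO charges and bond orders are Wiberg bond orders in the IAO basis.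

The thing to watch near the start of the stretch is where H9 stands between its two partners: at 15% of the stretch of the path in which the bonds change the electronic energy at B3LYP-D3(BJ)/def2-SVP in the gas phase is 76.7 kcal/mol above the minimum at the reactant end of the path, with O1-H9 at 1.33 Å (bond order 0.17), C9-H9 at 1.20 Å (0.70).

Next, where is the top? The calculation places it as follows: the transition state lies at 32% of the stretch of the path in which the bonds change. On that position, the blind forecast that the transition state would be late does not hold: judged by how far the bond changes have come, the transition state is early.

How high is that top? The calculation gives an 80.6 kcal/mol barrier in electronic energy above the minimum at the reactant end of the path at B3LYP-D3(BJ)/def2-SVP in the gas phase. Beside it stands a 78.2 kcal/mol barrier in electronic energy above the minimum at the reactant end of the path at ωB97M-V/def2-TZVP//B3LYP-D3(BJ)/def2-SVP in the gas phase. On the height, the blind forecast of 72.0 kcal/mol for the barrier in electronic energy above the minimum at the reactant end of the path at B3LYP-D3(BJ)/def2-SVP in the gas phase came out 8.6 kcal/mol too low.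

What about the sequence of the two bonds to H9? By the calculation, C9-H9 is half changed at 38% of the stretch of the path in which the bonds change, and O1-H9 is half changed at 44% of that stretch. On the sequence, the blind forecast that C9-H9 would change before O1-H9 along the path has the numbers leaning in its favour: they put C9-H9 ahead, though not by enough on every measure for a firm call.

Beyond the top, look at H9 again near the product end of the stretch, and at what is left of its old bond: at 97% of the stretch of the path in which the bonds change the electronic energy at B3LYP-D3(BJ)/def2-SVP in the gas phase is 53.9 kcal/mol above the minimum at the reactant end of the path, with O1-H9 at 0.98 Å (bond order 0.78), C9-H9 at 1.63 Å (0.05).

Last, the form of the path as a whole: the blind forecast that the path would run in one stage holds: the path runs in one stage.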